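Which bonds have to be made and broken between the labelled atoms in `CC(=O)[CH:5]=[N+:9]=[N-:6].CCS(=O)(=O)[C:8]#[N:7]>>CCS(=O)(=O)[C:8]1=[N:7][N:6]=[N:9][C@H:5]1C(C)=O`?

As drawn, from left to right, this step is a 1,3-dipolar cycloaddition of a diazo compound to a nitrile.

C5-C8 and N6-N7 have to be made, and no pair of bonded atoms is parted outright. C5-N9 drops to a single bond, and C8-N7 drops from a triple to a double bond. In the diazo compound, C5 carries one hydrogen and an acetyl group and is double-bonded to N9, which has a formal positive charge. N9 is double-bonded in turn to the terminal N6, which has a formal negative charge. In the nitrile, C8 is triple-bonded to N7 and carries the sulfur of an ethylsulfonyl group, while N7 has no other substituent. New in the product is a five-membered ring of two carbons and three nitrogens, with no formal charges. C5 in that ring is a stereocentre that keeps its hydrogen and acetyl group, and C8 keeps its ethylsulfonyl group.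

Counted from the separated molecules: electronic energies, gas phase, geometries from B3LYP-D3(BJ)/def2-SVP throughout.

+7.3 kcal/mol: by so much this step's barrier moves from B3LYP-D3(BJ)/def2-SVP, 4.2 kcal/mol, to B3LYP-D3(BJ)/def2-TZVP, 11.5 kcal/mol.

For that change the class's median is +3.5 kcal/mol over 55 steps computed alike; eight of ten lie between +2.4 kcal/mol and +7.0 kcal/mol; this step lies over the upper end of that span.

For a next step computed alike expect the barrier at B3LYP-D3(BJ)/def2-TZVP within 3.5 kcal/mol of its barrier at B3LYP-D3(BJ)/def2-SVP plus the class's median: of the steps counted, eight of ten or more bear that out.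

Two distances for this step: 7.3 kcal/mol between its barriers at B3LYP-D3(BJ)/def2-SVP and at B3LYP-D3(BJ)/def2-TZVP as they stand, 3.8 kcal/mol once the median is added (7.7 kcal/mol): the latter is outside the allowance.

This step is itself among the 55 steps counted.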